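I read the drawing before anything else. In `[O-:5][N+:2]#[C:4]c1ccccc1F` the carbon C4 carries a benzene ring, and that ring has a fluorine on the carbon next to the point of attachment. C4 is joined to N2 and N2 to O5, a run of three atoms, with the formal plus charge on N2 and the formal minus charge on O5. O5 has no other neighbour. In `C[C:6]#[C:1]C` the two alkyne carbons C6 and C1 each carry one methyl group and no hydrogen. The two ends of that alkyne are the same, so swapping C6 and C1 gives the same molecule. The reaction as drawn is `Fc1ccccc1[C:4]#[N+:2][O-:5].C[C:6]#[C:1]C>>C[c:6]1[c:4](-c2ccccc2F)[n:2][o:5][c:1]1C`.

As drawn, from left to right, this step is a 1,3-dipolar cycloaddition of a nitrile oxide to an alkyne.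

Two new bonds form, C4-C6 and O5-C1. These tie the ends of the run of three atoms to the two alkyne carbons, so a ring closes through C4, N2, O5, C1 and C6. The product as drawn holds one new five-membered ring beside the fluorinated benzene ring. On that new ring, C4 keeps the fluorinated benzene ring, C6 and C1 keep their methyl groups, and O5 and N2 stand side by side. C4-N2 and C6-C1 are drawn as triple bonds on the left, and both stand in the new ring on the right, along with N2-O5.

For the numbers, energies are given in electronic energy at B3LYP-D3(BJ)/def2-SVP in the gas phase and a barrier is counted from the complex of the two partners, unless something else is named. Bond orders are Wiberg bond orders in the IAO basis.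

Take the pairs C4 with C6 and O5 with C1: at 1% of the stretch of the path in which the bonds change, the electronic energy at B3LYP-D3(BJ)/def2-SVP in the gas phase is 14.5 kcal/mol above the complex of the two partners, with C4-C6 at 2.53 Å (bond order 0.07), O5-C1 at 2.53 Å (0.06).

Where does the transition state lie? The transition state is reached at 23% of the stretch of the path in which the bonds change.

How high does it stand? The calculation gives a 19.5 kcal/mol barrier in electronic energy above the complex of the two partners at B3LYP-D3(BJ)/def2-SVP in the gas phase. Right beside it stands a 21.8 kcal/mol barrier in electronic energy above the complex of the two partners at ωB97M-V/def2-TZVP//B3LYP-D3(BJ)/def2-SVP in the gas phase.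

How far have the two forming bonds come at that point? At the transition state the two forming bonds stand, on average, at 19% of their change in bond order; under 40% counts as early and over 60% as late, so it is early; the per cent of the stretch measures something else, the place on the way. The path runs in one stage.

Back to C4-C6 and O5-C1: at 49% of the stretch of the path in which the bonds change, the electronic energy at B3LYP-D3(BJ)/def2-SVP in the gas phase is 6.8 kcal/mol above the complex of the two partners, with C4-C6 at 1.89 Å (bond order 0.67), O5-C1 at 2.08 Å (0.49).

At 49% of that stretch the path is not yet at its end: the energy there lies 78.6 kcal/mol above the minimum at the product end of the path. The calculation finds a reaction energy that comes to -71.8 kcal/mol in electronic energy between the minima at the two ends of the path at B3LYP-D3(BJ)/def2-SVP in the gas phase.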